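`C=C/[CH:1]=[CH:5]\[CH:9]=[CH:7]/[CH2:8]COC(C)=O>>C=C[CH2:1]/[CH:5]=[CH:9]\[CH:7]=[CH:8]\COC(C)=O`

`C=C/[CH:1]=[CH:5]\[CH:9]=[CH:7]/[CH2:8]C1CCC1>>C=C[CH2:1]/[CH:5]=[CH:9]\[CH:7]=[CH:8]\C1CCC1`

Read from left to right, both reactions drawn here are of one class: each is a [1,5]-sigmatropic hydrogen shift.

The single change between the two structures is the group on C8: an acetoxymethyl group in the acetoxymethyl member, a cyclobutyl group in the cyclobutyl member. Everything else in the two drawings is the same. Each reactant is an open-chain conjugated triene: a terminal vinyl group, then the double bonds C5-C1 and C7-C9, then C8, a saturated carbon that holds H8 and the varied group. In both reactions H8-C8 breaks and H8-C1 forms, in the same step. C8-C7 rises to a double bond, C9-C5 rises to a double bond, C7-C9 drops to a single bond, and C5-C1 drops to a single bond. The varied group therefore sits directly on C8, an atom that loses a bond. In the acetoxymethyl member C8 carries a methylene, and that methylene carries the oxygen of an acetate ester. In the cyclobutyl member C8 is bonded straight to a ring carbon. That ring is a saturated four-membered carbocycle. Each product is an open chain with the double bonds C9-C5 and C8-C7 joined through C7-C9. C1, now a saturated carbon holding the former H8, links that diene to the vinyl group, and the varied group stays on C8.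

No lower barrier is named where the two lie within 1.0 kcal/mol; all barriers here are electronic energies from one level, B3LYP-D3(BJ)/def2-SVP; the energies in both media rest on the geometries optimised in the gas phase; the two barriers have the same kind of zero: the reactant at its lowest located minimum. In the gas phase the calculation gives 40.9 kcal/mol for the acetoxymethyl member and 39.7 kcal/mol for the cyclobutyl member; the cyclobutyl member's is the lower by 1.2 kcal/mol. The barriers in a conductor-like polarizable continuum model of toluene are 41.2 kcal/mol for the acetoxymethyl member and 40.2 kcal/mol for the cyclobutyl member, a gap of 1.0 kcal/mol: too close to call. Going from the gas phase to the conductor-like model of toluene, the barrier of the acetoxymethyl member moves by +0.3 kcal/mol, that of the cyclobutyl member by +0.5 kcal/mol; taken as the cyclobutyl member's barrier less the acetoxymethyl member's, the gap is -1.2 kcal/mol in the gas phase and -1.0 kcal/mol in the conductor-like model of toluene, a move of 0.2 kcal/mol. Taking the counted pairs of the class together, 243 pairs of 139 reactions, the same change of medium moves a barrier by 0.3 kcal/mol in the median and a pair's gap by 0.1 kcal/mol, sizes without sign; eight of ten gaps move by 0.2 kcal/mol or less; the order that is called in the gas phase, in 113 pairs, stands in the conductor-like model of toluene in 109, is turned round in none and is too close to call in 4; this pair is among those counted. If a further pair of this class is in question, the gap in the conductor-like model of toluene is usually found within 0.2 kcal/mol of the gap in the gas phase; a barrier by itself moves by 0.3 kcal/mol in the median, at least twice as far as a gap (0.1 kcal/mol); these numbers are on the change of medium alone, not on how true the continuum model is. Here the gap moves by 0.2 kcal/mol, which is within the allowance of 0.2 kcal/mol; the cyclobutyl member has the lower barrier in the gas phase; in the conductor-like model of toluene the two are too close to call.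

How often such an estimate holds was counted on some computed cases of the class; for further cases it may hold less often.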